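Notes to self on `O=[CH:9][CH2:4][CH2:2][OH:3]>>[CH2:2]=[CH2:4].O=[CH:9][OH:3]`. What the forecaster could see: the drawn structures, the list of bonds that change, the level and the medium. What it could not see: any computed length, bond order or energy.

Reading the structures myself. The reactant `O=[CH:9][CH2:4][CH2:2][OH:3]` is a chain in which the aldehyde carbon C9 is bonded to the methylene C4, C4 to the methylene C2, and C2 to the hydroxyl oxygen O3. The products are `[CH2:2]=[CH2:4]` and `O=[CH:9][OH:3]`. Between the two sides C9-O3 forms, C4-C9 breaks, C2-O3 breaks, and C2-C4 rises to a double bond. The hydrogen on O3 stays on O3 on both sides. The reacting atoms C2, C4, C9 and O3 make a ring of four atoms.

Now the forecast. The forecaster reasoned that a four-centre exchange of this kind should be tight and costly in energy. It thought that the aldehyde carbon could accept the incoming oxygen, and it thought that the growing double bond between the two methylene carbons would pay some of the cost back. The forecaster argued that two sigma bonds would be given up for one sigma and one pi bond, and that a hydroxyl group should be a poor leaving group from a saturated carbon. For the geometry, the forecaster pictured O3 roughly equidistant between its two carbons. The breaking bond was expected to be stretched beyond its normal length, and the forming bond was expected to be only slightly shorter than that. The forecaster judged bond making and bond breaking to be in balance at the saddle point, so it expected a central transition state.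

The RGD1 data set reports no path followed from this saddle point at a DFT level; it assigned the saddle point to this reaction with a trained classifier. The saddle point and the energies are the set's: electronic energies at B3LYP-D3/TZVP in the gas phase, each side as the set optimised it, each molecule on its own. Ours, at B3LYP-D3(BJ)/def2-SVP on the set's geometries, are the bond orders (Wiberg, IAO basis) and the IAO charges.

Geometry comes before the energies. On the forming side, the optimised saddle point has C9-O3 at 1.63 Å at the transition state. For this distance, the forecast of 1.95 Å for C9-O3 came out 0.32 Å too long. The oxygen's old bond comes next, with C2-O3 at 1.96 Å. The forecast of 2.05 Å for C2-O3 came out 0.09 Å too long, which counts as a hit. The carbon-carbon bond that breaks shows up as C4-C9 at 1.86 Å.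

Then the bond orders as shares of change: C9-O3 has made 57% of its change in bond order, and C2-O3 has made 61% of its change in bond order. On these two bonds to oxygen: at the transition state, C2-O3 and C9-O3 are about equally far along. For the third bond, C4-C9 has made 46% of its change in bond order at the transition state. Over the set, on average the three forming and breaking bonds stand at 55% of their change in bond order, and the calculation assigns a synchronicity of 0.92 at the transition state. As to where the saddle point sits, the blind forecast that the transition state would be central holds: the saddle point is central.

Energies at the end. Across the step the calculation finds a reaction energy of 10.0 kcal/mol. For the back reaction there is a reverse barrier above the separate products that comes to 51.2 kcal/mol. In the forward direction the result is a barrier of 61.2 kcal/mol above the reactant. Against that number, the blind forecast of 58.0 kcal/mol for the barrier came out 3.2 kcal/mol too low.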